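`COC(=O)[C:2]#[N+:8][N-:1]C.Cl[C:6]#[CH:9]`

An ester group on C2, a methyl group on N1 and a chlorine atom on C6 sit at the reacting atoms of `COC(=O)[C:2]#[N+:8][N-:1]C.Cl[C:6]#[CH:9]>>COC(=O)[c:2]1[n:8][n:1](C)[c:6](Cl)[cH:9]1`. The step drawn here, read from left to right, is a 1,3-dipolar cycloaddition of a nitrile imine to an alkyne. In the nitrile imine `C[N-:1][N+:8]#[C:2]C(=O)OC`, a triple bond joins C2 to N8, which bears the formal positive charge, and a single bond joins N8 to N1, which bears the formal negative charge. In chloroethyne, `[CH:9]#[C:6]Cl`, a triple bond joins C6 to C9, and C9 carries the one hydrogen atom of that molecule. Two bonds form: C2-C9 links the ester-bearing carbon to the hydrogen-bearing carbon, and N1-C6 links the methylated nitrogen to the chlorine-bearing carbon. C2-N8 drops to a double bond as drawn. C9-C6 drops to a double bond as drawn. The product `COC(=O)[c:2]1[cH:9][c:6](Cl)[n:1](C)[n:8]1` is a five-membered ring of C2, N8, N1, C6 and C9, and it carries no formal charge. Every structure stays as optimised in the gas phase; a solvent model changes the energy alone; barriers are heights above the separated molecules; the barriers told here are electronic energies, all at B3LYP-D3(BJ)/def2-SVP. For this step a barrier of 3.9 kcal/mol in the gas phase stands beside one of 5.8 kcal/mol in a conductor-like polarizable continuum model of acetonitrile: the change of medium shifts the barrier by +1.9 kcal/mol. Taking the 341 counted steps of the class together, the shifts centre on a median of +2.1 kcal/mol, with eight of ten inside +1.3 kcal/mol to +3.1 kcal/mol; this step, itself counted, lies within that span. If a further step of this class is in question, add 2.1 kcal/mol to its barrier in the gas phase to estimate the one in the conductor-like model of acetonitrile, in most cases within 1.0 kcal/mol (so far does the span reach from its median); the margin tells how well the one medium's barrier can stand in for the other's, nothing on the continuum model's accuracy. With this step's own numbers the rule reads 3.9 kcal/mol plus 2.1 kcal/mol, or 6.0 kcal/mol, while the conductor-like model of acetonitrile gives 5.8 kcal/mol; the gap, 0.2 kcal/mol, lies inside the margin; the barrier in the gas phase, left as it is, lies 1.9 kcal/mol from the value computed in the conductor-like model of acetonitrile.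

How often such an estimate holds was counted on some computed cases of the class; for further cases it may hold less often.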